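Read from the drawn structures, the reactant `CNC(=O)[C@H:5](C)/[CH:1]=[CH:4]\[CH:2]=[CH2:3]` carries on C5 a methyl group, the carbonyl carbon of an N-methylamide group, the migrating hydrogen H5 and the chain carbon C1. From C1 the chain runs through C4 and C2 to the terminal methylene carbon C3, with double bonds drawn at C1-C4 and C2-C3. The product `CNC(=O)/[C:5](C)=[CH:1]/[CH:4]=[CH:2]\[CH3:3]` has the former H5 on C3, which has become a methyl group, and C5 now stands in a double bond next to the amide carbonyl. In plain form the step takes `C=C/C=C\[C@@H](C)C(=O)NC` to `C/C=C\C=C(/C)C(=O)NC`.

The bookkeeping of the step is brief. H5-C5 breaks and H5-C3 forms. C5-C1 rises to a double bond, and so does C4-C2. C1-C4 drops to a single bond, and C2-C3 does likewise. One hydrogen thus passes from one end of a five-carbon chain to the other while the two double bonds shift by one position. The saddle point located for this transfer has the amide carbonyl s-trans to the forming C5-C1 double bond.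

Two questions are open once the structures are read. How high is the barrier for moving H5 from C5 to C3? And by how much does that number differ when the same stationary points are evaluated at other levels? A convention is needed here: barriers are counted from the reactant at its lowest located minimum; unless something else is named they are given in electronic energy, in the gas phase, at B3LYP-D3(BJ)/def2-SVP. The saddle point and the minima on both sides were optimised at this level, and every other level enters as a single point on those structures.

For the transfer of H5 the calculation yields a barrier in electronic energy above the reactant at its lowest located minimum at B3LYP-D3(BJ)/def2-SVP in the gas phase that comes to 34.6 kcal/mol. The two sides of the step are separated by a -5.1 kcal/mol reaction energy in electronic energy between the separate, relaxed molecules of the two sides at B3LYP-D3(BJ)/def2-SVP in the gas phase.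

The first alternative keeps the name of the functional and exchanges the basis set, which leads to a barrier in electronic energy above the reactant at its lowest located minimum at B3LYP-D3(BJ)/6-31G(d)//B3LYP-D3(BJ)/def2-SVP in the gas phase that comes to 35.8 kcal/mol. Against the level of the geometry, in electronic energy in the gas phase, the change from B3LYP-D3(BJ)/def2-SVP to B3LYP-D3(BJ)/6-31G(d)//B3LYP-D3(BJ)/def2-SVP raises the barrier, counted from the reactant at its lowest located minimum, by 1.1 kcal/mol. The reaction energy is then a -5.7 kcal/mol reaction energy in electronic energy between the separate, relaxed molecules of the two sides at B3LYP-D3(BJ)/6-31G(d)//B3LYP-D3(BJ)/def2-SVP in the gas phase.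

Next come the two levels that bear the second functional's name. With the first of its basis sets the computed result is a barrier in electronic energy above the reactant at its lowest located minimum at M06-2X/6-31G(d)//B3LYP-D3(BJ)/def2-SVP in the gas phase that comes to 37.2 kcal/mol, and in electronic energy in the gas phase, the change from B3LYP-D3(BJ)/def2-SVP to M06-2X/6-31G(d)//B3LYP-D3(BJ)/def2-SVP raises the barrier, counted from the reactant at its lowest located minimum, by 2.5 kcal/mol. With the second basis set one obtains a barrier in electronic energy above the reactant at its lowest located minimum at M06-2X/def2-TZVP//B3LYP-D3(BJ)/def2-SVP in the gas phase that comes to 38.1 kcal/mol. Here, in electronic energy in the gas phase, the change from B3LYP-D3(BJ)/def2-SVP to M06-2X/def2-TZVP//B3LYP-D3(BJ)/def2-SVP raises the barrier, counted from the reactant at its lowest located minimum, by 3.4 kcal/mol.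

The third pair of levels remains. As to its first member, in electronic energy in the gas phase, the change from B3LYP-D3(BJ)/def2-SVP to ωB97X-D/def2-SVP//B3LYP-D3(BJ)/def2-SVP raises the barrier, counted from the reactant at its lowest located minimum, by 1.8 kcal/mol. As to its second, in electronic energy in the gas phase, the change from B3LYP-D3(BJ)/def2-SVP to ωB97X-D/def2-TZVP//B3LYP-D3(BJ)/def2-SVP raises the barrier, counted from the reactant at its lowest located minimum, by 3.7 kcal/mol. The reaction energies of the two triple-zeta entries complete the account: one is a -3.6 kcal/mol reaction energy in electronic energy between the separate, relaxed molecules of the two sides at M06-2X/def2-TZVP//B3LYP-D3(BJ)/def2-SVP in the gas phase, the other a -3.5 kcal/mol reaction energy in electronic energy between the separate, relaxed molecules of the two sides at ωB97X-D/def2-TZVP//B3LYP-D3(BJ)/def2-SVP in the gas phase.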